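First look at `C1COC(/[CH:9]=[S+:8]/[O-:7])O1.FC(F)(F)[C:6]#[CH:2]>>FC(F)(F)[C:6]1=[CH:2][C@H:9](C2OCCO2)[S:8][O:7]1`: one would expect a bent three-atom dipole to reach across a triple bond and close a ring.

The step drawn here, read from left to right, is a 1,3-dipolar cycloaddition of a sulfine (a thiocarbonyl oxide) to an alkyne.

Partner A is `[O-:7]/[S+:8]=[CH:9]/C1OCCO1`, which bears O7, S8 and C9, and partner B is `[CH:2]#[C:6]C(F)(F)F`, which bears C2 and C6.

On the left, C9 is double-bonded to S8 and carries a saturated five-membered ring with two oxygens. O7 sits on S8 and has a formal negative charge, against the formal positive charge on S8. In partner B, C6 bears the trifluoromethyl group and C2 bears a hydrogen. Two bonds form, C9-C2 and O7-C6, and they give a five-membered ring of C6, C2, C9, S8 and O7. C9-S8 drops to a single bond. C2-C6 is drawn triple on the left and double on the right.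

The forecaster reasoned that the trifluoromethyl group would polarise the alkyne and make C2 the more electrophilic carbon. It reasoned that C9 would be the negative end of the dipole (probably a mistake, since in a sulfine that end is the oxygen) and would reach for C2, and that O7 would reach for C6. The forecaster concluded that the carbon-carbon contact would be the favoured one. It expected the C9-C2 distance to come out shorter than the O7-C6 distance. The transition state should sit roughly midway along the path, and the forecaster judged that central. On the energy, the forecaster argued that a sulfine would be a less reactive dipole than its relatives. It expected an alkyne to give a higher barrier than an alkene because the forming ring would have to bend a linear unit. The climb should be counted from the complex of the two partners.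

Now the calculation. What follows is electronic energy at ωB97M-V/def2-TZVP on geometries from B3LYP-D3(BJ)/def2-SVP in the gas phase wherever nothing else is named, with each barrier counted from the complex of the two partners.

How well matched are the frontier orbitals? Partner A brings the HOMO of partner A at -6.9 eV at B3LYP-D3(BJ)/def2-SVP and the LUMO of partner A at -2.2 eV at B3LYP-D3(BJ)/def2-SVP. Partner B brings the HOMO of partner B at -8.9 eV at B3LYP-D3(BJ)/def2-SVP and the LUMO of partner B at -0.3 eV at B3LYP-D3(BJ)/def2-SVP. The gap from the HOMO of partner A to the LUMO of partner B at B3LYP-D3(BJ)/def2-SVP, 6.6 eV, and the gap from the HOMO of partner B to the LUMO of partner A at B3LYP-D3(BJ)/def2-SVP, 6.7 eV, are about the same.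

What does it cost to bend both partners into their saddle-point shapes? The electronic distortion energy of partner B at B3LYP-D3(BJ)/def2-SVP in the gas phase, 8.3 kcal/mol, is smaller than that of partner A, 12.1 kcal/mol. Against that cost stands the contact between the two. The 12.1 kcal/mol of electronic energy to distort partner A, the 8.3 kcal/mol of electronic energy to distort partner B and the electronic interaction energy of -12.7 kcal/mol between them add up to the barrier of 7.7 kcal/mol in electronic energy above the separated molecules at B3LYP-D3(BJ)/def2-SVP in the gas phase.

How high is the step itself? The calculation arrives at a barrier in electronic energy above the complex of the two partners at ωB97M-V/def2-TZVP//B3LYP-D3(BJ)/def2-SVP in the gas phase that comes to 21.2 kcal/mol. The blind forecast of 21.0 kcal/mol for the barrier in electronic energy above the complex of the two partners at ωB97M-V/def2-TZVP//B3LYP-D3(BJ)/def2-SVP in the gas phase lies 0.2 kcal/mol under the calculated value and counts as a hit. Past the saddle point lies a reaction energy of -56.6 kcal/mol in electronic energy between the minima at the two ends of the path at ωB97M-V/def2-TZVP//B3LYP-D3(BJ)/def2-SVP in the gas phase. Along the path the bonds change in one stage.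

Where do the two new bonds stand at the saddle point? The optimised structure has C9-C2 measuring 2.19 Å at the transition state. The forecast of 2.20 Å for C9-C2 is 0.01 Å longer than the calculated value and counts as a hit. The second new bond shows O7-C6 measuring 2.16 Å. The forecast of 2.45 Å for O7-C6 is 0.29 Å longer than the calculated value. For scale, the closed ring carries C9-C2 measuring 1.51 Å at the product end of the path and O7-C6 measuring 1.35 Å.

Lengths are one measure of a bond, bond orders another. The bond orders are of Wiberg's kind, in the IAO basis and the charges are IAO charges, at B3LYP-D3(BJ)/def2-SVP. The two new contacts have a bond order of 0.35 for C9-C2 at the transition state and a bond order of 0.28 for O7-C6. The bonds of the old framework show a bond order of 1.35 for C9-S8, a bond order of 2.50 for C2-C6 and a bond order of 1.18 for O7-S8. The pair of forming bonds has a synchronicity of 0.85 at the transition state.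

How far has each new bond come? C9-C2 has made 34% of its change in bond order at the transition state, and O7-C6 has made 25% of its change in bond order. On average the two forming bonds stand at 29% of their change in bond order. As for where the saddle point sits on the path, the blind forecast that the transition state would be central does not hold: this is an early transition state.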